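`[CH2:8]=[S+:1][O-:2].C[C:5]#[C:6]C(F)(F)F>>C[C:5]1=[C:6](C(F)(F)F)[O:2][S:1][CH2:8]1`

`N#CC[C:8](CC#N)=[S+:1][O-:2].C[C:5]#[C:6]C(F)(F)F>>C[C:5]1=[C:6](C(F)(F)F)[O:2][S:1][C:8]1(CC#N)CC#N`

Taken from left to right as drawn, the one reaction is a 1,3-dipolar cycloaddition of a sulfine (a thiocarbonyl oxide) to an alkyne and so is the other.

The hydrogen member and the cyanomethyl member start from the same alkyne on the left-hand side: C5 and C6 joined by a triple bond, with a methyl group on C5 and a trifluoromethyl group on C6. Beside it in each member stands a sulfine, with C8 double-bonded to S1 and O2 attached to S1, drawn with a positive charge on S1 and a negative charge on O2. On the right-hand side of each member there is one neutral molecule, built around a ring of five atoms: C5, C6, O2, S1 and C8. Two bonds form in both members: C8-C5 and O2-C6. C8-S1 drops to a single bond, and C5-C6 drops to a double bond. No bond is lost outright, but the two formal charges are gone.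

The one change from member to member is at C8. The hydrogen member carries two hydrogens there. The cyanomethyl member carries two cyanomethyl groups there, each with its methylene carbon bonded to C8 and a cyano group on that methylene carbon. On the left-hand side, these groups stand on C8, an atom of the C8-S1 double bond. On the right-hand side, they stand on C8 as a ring carbon bonded to S1 and C5, right on an atom whose bonds have changed.

Lower means more negative or less positive, and a lower member is named only where the two differ by more than 1.0 kcal/mol; the structures of reactants and products were optimised once, in the gas phase, and both media use them; what is compared throughout is the electronic reaction energy at B3LYP-D3(BJ)/def2-SVP; both reaction energies are defined alike: the difference between the separate, relaxed molecules of the two sides, with the left-hand side subtracted.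

The hydrogen member has a reaction energy of -63.1 kcal/mol in the gas phase, the cyanomethyl member one of -60.7 kcal/mol; the two differ by 2.4 kcal/mol, with the hydrogen member the lower.

In a conductor-like polarizable continuum model of toluene the hydrogen member shows a reaction energy of -60.9 kcal/mol, the cyanomethyl member one of -58.0 kcal/mol; the difference comes to 2.9 kcal/mol, and the lower value belongs to the hydrogen member.

Run the cyanomethyl member's reaction forwards and the hydrogen member's backwards, on paper: the energy of that exchange is the cyanomethyl member's reaction energy less the hydrogen member's.

Between the gas phase and the conductor-like model of toluene the shifts in reaction energy are +2.2 kcal/mol for the hydrogen member, +2.7 kcal/mol for the cyanomethyl member; the difference was +2.4 kcal/mol and becomes +2.9 kcal/mol: a change of 0.5 kcal/mol.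

The count for this class covers 566 pairs built from 461 reactions: by size, reaction energies shift by 2.5 kcal/mol in the median and differences change by 0.3 kcal/mol; eight in ten differences change by no more than 0.5 kcal/mol; a lower member can be named in the gas phase in 435 pairs: in the conductor-like model of toluene the same member is lower in 422, the other in none, and the call is too close in 13; that count includes this pair.

Looking ahead to the next pair of this class, take the difference in the conductor-like model of toluene to be its value in the gas phase: within 0.5 kcal/mol of that value eight times out of ten; the lower member stays the lower in 422 of 435 pairs that can be ranked; single reaction energies are shifted at least twice as much, 2.5 kcal/mol against 0.3 kcal/mol in the median; agreement between the two settings is counted; the accuracy of the continuum model is a separate matter.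

The rule, applied to this pair, misses by 0.5 kcal/mol, within the 0.5 kcal/mol allowed; and the hydrogen member keeps the lower reaction energy from the gas phase to the conductor-like model of toluene.

How often such an estimate holds was counted on some computed cases of the class; for further cases it may hold less often.

A basis as small as def2-SVP describes oxidised sulfur poorly. With the geometries unchanged, a better level, ωB97M-V/def2-TZVP, gives gas-phase reaction energies of -50.5 kcal/mol for the hydrogen member and -50.3 kcal/mol for the cyanomethyl member. By those values the two reaction energies are too close to rank. In toluene, by the same solvent shifts as above, they become -48.3 kcal/mol for the hydrogen member and -47.6 kcal/mol for the cyanomethyl member, so there the two reaction energies are too close to rank.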